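Let us start where the forecaster started, with nothing on the board but the two drawn molecules. The forecaster pictured a ring closure in which the barrier would come from bending both molecules toward the ring shape and from giving up conjugation. It reasoned that a chlorine on the inner side of the four-carbon chain should make the climb costlier, and that the fluorinated ester partner should make it cheaper. Weighing the two, the forecaster concluded that the barrier would sit at an intermediate height.

On the geometry, the forecaster argued that the two methylene ends should meet easily, so that their contact would be the shorter of the two. The forecaster thought that the other contact would stay longer, since one of its carbons carries chlorine and the other carries fluorine and the ester group. It reasoned further that the ester group would polarise its double bond so that the methylene end bonds first. For the position along the path, the forecaster expected a central transition state.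

Now we label the atoms so that we can talk: partner A is `[CH2:1]=[CH:8]/[CH:4]=[CH:3]\Cl`, which bears C1, C3, C4 and C8, and partner B is `[CH2:2]=[C:5](F)C(=O)OC`, which bears C2 and C5. The drawing tells us what has to happen. C1-C2 forms and C3-C5 forms, which closes a six-membered ring in `COC(=O)[C@@:5]1(F)[CH2:2][CH2:1][CH:8]=[CH:4][C@@H:3]1Cl`. Within the old chain, C1-C8 drops to a single bond and C4-C3 drops to a single bond, while C8-C4 rises to a double bond. In the ester-bearing molecule, C2-C5 drops to a single bond. At the saddle point the reacting atoms form a ring of six atoms, in the endo arrangement, with the ester carbonyl group s-cis to the C2-C5 double bond.

We go to the geometry at the methylene ends, where the optimised structure has a C1-C2 distance of 2.02 Å at the transition state. The forecast of 2.15 Å for C1-C2 was 0.13 Å too long, which counts as a hit. At the substituted ends of the ring we find a C3-C5 distance of 2.56 Å. On that contact, the forecast of 2.45 Å for C3-C5 was 0.11 Å too short, which counts as a hit.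

Before we ask what it costs to get there, we fix our convention: unless something else is named, an energy here is an electronic energy with zero-point energy at PBE0-D3(BJ)/def2-SVP on geometries from B3LYP-D3(BJ)/def2-SVP in the gas phase, and a barrier is counted from the separated molecules. A decomposition helps us see what the climb is made of, and here the 23.3 kcal/mol of electronic energy to distort partner A, the 11.8 kcal/mol of electronic energy to distort partner B and the electronic interaction energy of -18.2 kcal/mol between them add up to the barrier of 16.9 kcal/mol in electronic energy above the separated molecules at B3LYP-D3(BJ)/def2-SVP in the gas phase. The number we actually want to compare is a barrier in electronic energy with zero-point energy above the separated molecules at PBE0-D3(BJ)/def2-SVP//B3LYP-D3(BJ)/def2-SVP in the gas phase that comes to 16.6 kcal/mol. As to the height, the blind forecast of 23.0 kcal/mol for the barrier in electronic energy with zero-point energy above the separated molecules at PBE0-D3(BJ)/def2-SVP//B3LYP-D3(BJ)/def2-SVP in the gas phase was 6.4 kcal/mol too high. Beyond the saddle point the ring closure ends with a -49.5 kcal/mol reaction energy in electronic energy with zero-point energy between the separate, relaxed molecules of the two sides at PBE0-D3(BJ)/def2-SVP//B3LYP-D3(BJ)/def2-SVP in the gas phase.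

What remains is the state of the two new bonds. For that we need one more definition: by bond order is meant the Wiberg bond order in the IAO basis, by charge the IAO charge, at B3LYP-D3(BJ)/def2-SVP. The methylene contact shows a bond order of 0.50 for C1-C2 at the transition state, and its neighbour across the ring shows a bond order of 0.22 for C3-C5. Converted to progress, C1-C2 has covered 50% of the way to its product bond order, and C3-C5 has covered 23% of the way to its product bond order. For the pair as a whole, on average the two forming bonds stand at 36% of their change in bond order. Where this places the saddle point on the path is the last question on the board: the blind forecast that the transition state would be central does not hold: this is an early transition state. B3LYP-D3(BJ)/def2-SVP puts this step's electronic barrier too low: on the same geometries ωB97M-V/def2-TZVP gives 25.5 kcal/mol. For steps of this kind ωB97M-V/def2-TZVP puts the reaction energy about 8 kcal/mol higher than PBE0-D3(BJ)/def2-SVP does, which would make it about -42 kcal/mol with zero-point energy for this step.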